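`O=[S@@:1](c1ncco1)[O:9][CH2:3][CH:6]=[CH2:8]`

Start with the bonds: C8-S1 has to be made and C3-O9 has to be broken in the reaction `O=[S@@:1](c1ncco1)[O:9][CH2:3][CH:6]=[CH2:8]>>O=[S:1](c1ncco1)([CH2:8][CH:6]=[CH2:3])=[O:9]`. As drawn, from left to right, this step is a [2,3] rearrangement of an allyl sulfinate to an allyl sulfone. What is the molecule on the left? It is the allyl sulfinate: S1 carries a doubly bonded oxygen, O9, and an oxazole ring joined through the carbon between its nitrogen and its oxygen, and S1 is drawn as a stereocentre. O9 links S1 to the allyl chain, in which the methylene carbon C3 is bonded to O9, the middle carbon C6 bears one hydrogen, and the terminal methylene carbon C8 is doubly bonded to C6. And on the right? It is the allyl sulfone: S1 carries two doubly bonded oxygens, the oxazole ring and the allyl chain, which is now attached through C8, the other end of the chain. What else differs between the two drawings? O9-S1 rises to a double bond, C8-C6 drops to a single bond, and C6-C3 rises to a double bond, with C3 now the terminal methylene carbon. S1 bears no stereo mark in the product, where its two oxygens are drawn alike.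

Reaction energies are differences between the reactant and the product, each at its lowest located minimum; the comparison is of electronic energies in the gas phase; the two levels differ in how the energy is computed, not in the structures: the geometries are those of B3LYP-D3(BJ)/def2-SVP. The reaction energy of this step is 5.2 kcal/mol at B3LYP-D3(BJ)/def2-SVP, -8.6 kcal/mol at ωB97M-V/def2-TZVP, a shift of -13.8 kcal/mol; the two levels give the reaction energy opposite signs. Among the 98 steps counted for this class, the shift has a median of -14.6 kcal/mol, eight of ten from -15.4 kcal/mol to -13.5 kcal/mol; this step is among those counted and lies inside that span. As to a further step of the class, the class's rule gives that step's reaction energy at ωB97M-V/def2-TZVP as the one at B3LYP-D3(BJ)/def2-SVP less 14.6 kcal/mol; 1.1 kcal/mol is the margin, as far as that span reaches from the median; the margin is on the shift between the two levels alone, not on how accurate either level is. For this step the rule yields 5.2 kcal/mol less 14.6 kcal/mol, that is -9.4 kcal/mol; the value computed at ωB97M-V/def2-TZVP is -8.6 kcal/mol, 0.8 kcal/mol away, inside the margin; taken over unchanged, the value at B3LYP-D3(BJ)/def2-SVP would lie 13.8 kcal/mol from the one at ωB97M-V/def2-TZVP.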